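`C/[N:8]=[CH:9]/[CH:4]=[C:3](/c1cccc(C#N)c1)[O:5][C:1](C)=O`

N8-C1 has to be made and O5-C1 has to be broken in `C/[N:8]=[CH:9]/[CH:4]=[C:3](/c1cccc(C#N)c1)[O:5][C:1](C)=O>>C[N:8](/[CH:9]=[CH:4]\[C:3](c1cccc(C#N)c1)=[O:5])[C:1](C)=O`. The step drawn here, read from left to right, is a 1,5-shift of an acyl group from oxygen to nitrogen.

The reactant is an open chain that runs N8, C9, C4, C3, O5, C1. N8 carries a methyl group and is double-bonded to C9. C9 bears one hydrogen and is joined by a single bond to C4, which also bears one hydrogen. C4 is double-bonded to C3. C3 carries O5 and a benzene ring, and the ring has a cyano group meta to its link with C3. O5 is the oxygen that ties C3 to the acetyl group. C1 is the carbonyl carbon of that acetyl group, with its methyl group and its own oxygen. As drawn, C9 and O5 stand cis across the double bond between C4 and C3.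

The acetyl group moves from O5 to N8: the O5-C1 bond breaks and the N8-C1 bond forms. In the same step, four bonds of the chain change order. C9-C4 rises to a double bond, and C3-O5 rises to a double bond. N8-C9 drops to a single bond, and C4-C3 drops to a single bond. The benzene ring, the cyano group and both methyl groups stand outside these changes.

New in the product are an amide at N8, which now bears the methyl group, the acetyl group and C9, and a ketone at C3. N8 and C3 stand cis across the new double bond between C9 and C4.

Both barriers are electronic energies in the gas phase, counted from the reactant at its lowest located minimum, on geometries from B3LYP-D3(BJ)/def2-SVP. From M06-2X/def2-TZVP to ωB97M-V/def2-TZVP this step's barrier goes from 11.0 kcal/mol to 10.5 kcal/mol: by -0.5 kcal/mol. The class's own record, 96 steps computed alike: a median move of -0.8 kcal/mol, eight of ten from -1.8 kcal/mol to -0.5 kcal/mol: this step lies at the upper edge of that span. What to allow for on a next step of this class computed alike: 1.0 kcal/mol around the barrier at M06-2X/def2-TZVP with the class's median added, as in eight of ten or more of these steps. For this step too the sum came within the allowance: 10.2 kcal/mol, 0.3 kcal/mol from its barrier at ωB97M-V/def2-TZVP; without the median added the miss is 0.5 kcal/mol; this step is one of the 96 steps counted.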